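The forecaster had only the drawn structures, the list of bonds that change, and the question. It had no geometry, no energy and no bond order to lean on. What it saw was the reactant `C[O:8]/[C:2](C)=[C:4](/N)[C:6]#N`, an alkene that carries a methoxy group and a methyl group on C2, and an amino group and a cyano group on C4. The products are `C[O:8][C:6]#N` and `C[C:2]#[C:4]N`. Reading the two sides against each other, the methoxy oxygen leaves C2 and ends up on the cyano carbon. In labels, O8-C6 forms, C4-C6 breaks and C2-O8 breaks. The four reacting atoms C2, O8, C6 and C4 make up a ring of four atoms at the transition state.

The forecaster reasoned that a four-membered arrangement with several bonds changing at once should cost a great deal of energy. It thought that the two alkene carbons would have to reshape toward a linear alkyne on the way. The forecaster argued that the reactant would give up the conjugation between its amino and methoxy groups and its cyano group, though it was mistaken to include the amino group, which is only cross-conjugated with the cyano group. It expected the amino group and the cyano carbon to help somewhat, but it judged that this help would not bring the barrier down to an ordinary value. The forecaster held that the products should lie well above the reactant. It concluded that the transition state should therefore come late and look like the products. The forecaster pictured C2-O8 as strongly stretched at that point, and it expected the new contact O8-C6 to be approaching the length of a single bond.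

Now to the geometry from the calculation. The reactant starts with a C2-O8 distance of 1.37 Å at the reactant end of the path and a C4-C6 distance of 1.44 Å. The saddle point shows lengths of 1.48 Å for O8-C6 and 1.56 Å for C4-C6 and 2.01 Å for C2-O8 at the transition state. For reference, the path ends with an O8-C6 distance of 1.28 Å at the product end of the path.

How far has each bond gone at the saddle point? A word on the terms: by bond order is meant the Wiberg bond order in the IAO basis, by charge the IAO charge, at B3LYP-D3(BJ)/def2-SVP. The calculation finds that O8-C6 stands at 63% of its change in bond order at the transition state, and that C2-O8 stands at 64% of its change in bond order. For the carbon-carbon bond to the cyano group, C4-C6 stands at 25% of its change in bond order. Over all three, on average the three forming and breaking bonds stand at 51% of their change in bond order. As for the course of events, along the path the bonds change in one stage, and along the path C2-O8 changes before C4-C6.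

The energies come next, and their convention is this: the level is M06-2X/def2-TZVP//B3LYP-D3(BJ)/def2-SVP in the gas phase and the energies are given in electronic energy, unless something else is named; a barrier is counted from the minimum at the reactant end of the path. The calculation gives a reaction energy of 37.6 kcal/mol in electronic energy between the minima at the two ends of the path at M06-2X/def2-TZVP//B3LYP-D3(BJ)/def2-SVP in the gas phase. For the climb itself, the same saddle point gives a barrier in electronic energy above the minimum at the reactant end of the path in the gas phase of 79.0 kcal/mol at B3LYP-D3(BJ)/def2-SVP, 84.5 kcal/mol at ωB97M-V/def2-TZVP and 87.1 kcal/mol at M06-2X/def2-TZVP.

That leaves the guesses, one at a time. On the height of the climb: the blind forecast of 65.0 kcal/mol for the barrier in electronic energy above the minimum at the reactant end of the path at M06-2X/def2-TZVP//B3LYP-D3(BJ)/def2-SVP in the gas phase came out 22.1 kcal/mol too low. On where the saddle point sits along the path: the blind forecast that the transition state would be late does not hold: this is a central transition state. On the new bond from oxygen to the cyano carbon: the blind forecast of 1.85 Å for O8-C6 at the transition state came out 0.37 Å too long. On the bond from oxygen to the alkene carbon: the forecast of 2.00 Å for C2-O8 came out 0.01 Å too short, which counts as a hit.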